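Let us begin with what the forecaster could see, and what it could not. It had the two structures, the list of bonds that change, the level of theory and the medium. It had no energy, no length and no bond order from the calculation. You start from the same place, so write the reaction down as it stood in front of the forecaster: `C[C:8](C)([CH:2]=O)[C:4]1(C)C[CH2:1]1>>C[C:8](C)=[C:4](C)C[CH2:1][CH:2]=O`.

Read the left side with me. C8 is a quaternary carbon: it bears two methyl groups, the formyl carbon C2 and the ring carbon C4. C4 bears a methyl group of its own and belongs to a three-membered ring with C1 and one further methylene carbon. Now the right side. The ring is gone, C8 and C4 share a double bond, and C1 carries the aldehyde carbon C2 at the end of an open chain. Which bonds are involved? C1-C2 forms, C4-C1 breaks, C8-C2 breaks, and C4-C8 rises to a double bond. In words, the formyl carbon leaves C8 and arrives on C1 while the ring opens.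

How would you reason from there? The forecaster reasoned that three bonds changing at once would make the step demanding. It thought the passage of C2 from C8 toward C1 would be awkward, because C1 was part of a small ring. It expected the methyl groups and the carbonyl to lower the cost somewhat, and it expected the step to stay hard all the same. From this it guessed a figure for the barrier.

What about the geometry? The forecaster expected C4-C1 and C1-C2 to be long and comparable at the transition state. It expected C1-C2 to be slightly the longer one, because C2 should be only loosely associated with its new partner. And the position of the transition state along the path? The forecaster reasoned that the downhill character of the step would pull it toward the reactant side, and it reasoned that the extensive bond reorganisation would keep it from being truly early. It concluded that the transition state would be central.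

Now open the calculation. The saddle point is a true one, with a single imaginary frequency of 663i cm-1. Of the stretching of the three forming and breaking bonds in the imaginary mode, C1-C2 makes up 65%. Take the new bond next, and as a yardstick use C1-C2 at 1.51 Å at the product end of the path. The optimised structure on the way there has C1-C2 at 1.97 Å at the transition state. The forecast of 2.25 Å for C1-C2 is 0.28 Å longer than the calculated value.

What of the ring bond? It starts from C4-C1 at 1.51 Å at the reactant end of the path and stands at C4-C1 at 2.05 Å at the transition state. The forecast of 2.05 Å for C4-C1 is exactly the calculated value and counts as a hit. The remaining bond runs from C8-C2 at 1.53 Å at the reactant end of the path to C8-C2 at 1.65 Å at the transition state.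

How far has each bond come? For that question, charges are IAO charges and bond orders are Wiberg bond orders in the IAO basis, at B3LYP-D3(BJ)/def2-SVP. The calculation finds C1-C2 with a bond order of 0.54 at the transition state, C4-C1 with a bond order of 0.27 and C8-C2 with a bond order of 0.74. Beside these stands C4-C8 with a bond order of 1.07. Expressed as progress, C1-C2 has made 54% of its change in bond order, and C4-C1 has made 72% of its change in bond order. C8-C2 has made 22% of its change in bond order. The three forming and breaking bonds have made 50% of their change in bond order on average. The blind forecast that the transition state would be central holds: the saddle point is central. As for the course of the whole path, the path runs in one stage, with a synchronicity of 0.72 at the transition state.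

That leaves the question of how high the step climbs. Unless something else is named, an energy here is an electronic energy at ωB97M-V/def2-TZVP on geometries from B3LYP-D3(BJ)/def2-SVP in the gas phase, and a barrier is counted from the minimum at the reactant end of the path. The overall change comes out as a -4.2 kcal/mol reaction energy in electronic energy between the minima at the two ends of the path at ωB97M-V/def2-TZVP//B3LYP-D3(BJ)/def2-SVP in the gas phase. The climb comes out as a barrier of 58.5 kcal/mol in electronic energy above the minimum at the reactant end of the path at ωB97M-V/def2-TZVP//B3LYP-D3(BJ)/def2-SVP in the gas phase. The blind forecast of 46.0 kcal/mol for the barrier in electronic energy above the minimum at the reactant end of the path at ωB97M-V/def2-TZVP//B3LYP-D3(BJ)/def2-SVP in the gas phase lies 12.5 kcal/mol under the calculated value.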